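The forecaster thought at once of a fragmentation hung on one moving hydrogen. The starting material is `C[N:11](C)[C:4](=[O:9])[NH:2][CH:3]([OH:6])[OH:5]`. C3 carries H3 and two hydroxyl groups and is tied through N2 to the carbonyl carbon C4, which also holds the dimethylamino nitrogen N11. On paper the whole change reads `C[N:11](C)[C:4](=[O:9])[NH:2][CH:3]([OH:6])[OH:5]>>[H]/[O+:6]=[C-:3]\[OH:5].C[NH:11]C.[O:9]=[C:4]=[NH:2]`. H3 leaves C3, so C3-H3 breaks, and it lands on N11, so N11-H3 forms. The urea comes apart on both sides of the N2 and C4 pair: C3-N2 breaks and N11-C4 breaks. Three molecules come out of one. They are the amine `C[NH:11]C`, the cumulated fragment `[NH:2]=[C:4]=[O:9]` and the piece `[H]/[O+:6]=[C-:3]\[OH:5]`, in which C3 keeps only its two oxygens. The reacting atoms C3, N2, C4, N11 and H3 form a ring of five atoms.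

The forecaster reasoned that the two hydroxyl oxygens would feed lone-pair density into C3 as it empties. It thought that the two-coordinate carbon fragment would still be a costly species beside an ordinary closed-shell molecule. The forecaster argued that the lone pair of N11 should be tied up with the carbonyl group, so that this nitrogen would be a poor base until its link to C4 had stretched. It reasoned that the cumulated fragment would only pay once the link from C3 to N2 was mostly gone. The forecaster concluded that the heavy-atom cleavages should therefore be far along at the top of the hill, with the hydrogen expected past the midpoint on its way to nitrogen. It expected a late transition state that would look like the separated fragments. The forecaster expected the bond from carbon to hydrogen to be clearly stretched and the new bond from nitrogen to hydrogen to be close to its final value. On the energy, the forecaster reasoned that making such a carbon fragment and cutting two sigma bonds in one step should cost a great deal, with nothing expected to pay any of it back.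

Now the saddle point itself. The calculation gives 1.25 Å for N11-H3 and 1.46 Å for C3-H3 and 1.59 Å for N11-C4 and 2.30 Å for C3-N2 at the transition state. For the starting values it gives C3-H3 at 1.11 Å at the reactant end of the path, N11-C4 at 1.38 Å and C3-N2 at 1.48 Å. The finished amine has N11-H3 at 1.02 Å at the product end of the path.

Lengths are one view and bond orders another, and here the bond orders are of Wiberg's kind, in the IAO basis and the charges are IAO charges, at B3LYP-D3(BJ)/def2-SVP. On the hydrogen, the calculation finds that C3-H3 and N11-H3 are about equally far along at the transition state, and along the path C3-H3 and N11-H3 change together. For the two bonds between heavy atoms it finds that the bond order of N11-C4 at the transition state, 0.75, is larger than that of C3-N2, 0.26. The calculation also finds that the four forming and breaking bonds have made 54% of their change in bond order on average at the transition state, and that along the path the bonds change in one stage. On the nitrogen that is left behind, the charges found are N2 with a charge of -0.39 e at the reactant end of the path and N2 with a charge of -0.61 e at the transition state.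

How high is the climb? As a convention, what follows is electronic energy at ωB97M-V/def2-TZVP on geometries from B3LYP-D3(BJ)/def2-SVP in the gas phase wherever nothing else is named, with each barrier counted from the minimum at the reactant end of the path. The calculation gives a barrier of 87.6 kcal/mol in electronic energy above the minimum at the reactant end of the path at ωB97M-V/def2-TZVP//B3LYP-D3(BJ)/def2-SVP in the gas phase. For the three fragments it gives a reaction energy of 54.6 kcal/mol in electronic energy between the minima at the two ends of the path at ωB97M-V/def2-TZVP//B3LYP-D3(BJ)/def2-SVP in the gas phase. Across the methods, the same saddle point gives a barrier in electronic energy above the minimum at the reactant end of the path in the gas phase of 87.0 kcal/mol at B3LYP-D3(BJ)/def2-SVP, 89.5 kcal/mol at M06-2X/def2-TZVP and 87.6 kcal/mol at ωB97M-V/def2-TZVP.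

That leaves the guesses, one at a time. On the new bond to hydrogen, the blind forecast of 1.24 Å for N11-H3 at the transition state came out 0.01 Å too short, which counts as a hit. On the old one, the forecast of 1.48 Å for C3-H3 came out 0.02 Å too long, which counts as a hit. On the look of the saddle point, the blind forecast that the transition state would be late does not hold: this is a central transition state. On the energy, the blind forecast of 65.0 kcal/mol for the barrier in electronic energy above the minimum at the reactant end of the path at ωB97M-V/def2-TZVP//B3LYP-D3(BJ)/def2-SVP in the gas phase came out 22.6 kcal/mol too low.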